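Let us start with the two molecules as they are drawn. The first is `CC(C)(C)[N:2]=[N+:7]=[N-:5]`. N2 carries a tert-butyl group, N7 sits in the middle with a formal positive charge, and N5 is the terminal nitrogen with a formal negative charge. The second is `C/[CH:9]=[CH:8]/C=O`. Here C9 bears a methyl group and C8 bears the aldehyde group, and the two carbons share a double bond.

What has to happen to reach `CC(C)(C)[N:2]1[N:7]=[N:5][C@H:9](C)[C@H:8]1C=O`? N2-C8 forms and N5-C9 forms. C8-C9 drops to a single bond, and N2-N7 drops to a single bond. The product ring has five members, three nitrogens and two carbons. You can also read off which end meets which: the nitrogen with the tert-butyl group joins the carbon with the aldehyde group. At the saddle point the reacting atoms form a ring of five atoms, and the aldehyde's carbonyl group is s-trans to the reacting C8-C9 double bond.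

Now the question you came for. How high is the barrier? And a second question right behind it: the barrier in which kind of energy? One saddle point answers to several names, so we fix a convention. Here it is: unless something else is named, an energy here is an electronic energy at ωB97M-V/def2-TZVP on geometries from B3LYP-D3(BJ)/def2-SVP in the gas phase, and a barrier is counted from the separated molecules.

In that convention the calculation finds a barrier in electronic energy above the separated molecules at ωB97M-V/def2-TZVP//B3LYP-D3(BJ)/def2-SVP in the gas phase that comes to 20.0 kcal/mol. That is the bare starting figure, and we walk on from it one correction at a time.

What does the zero-point energy do? The computed frequencies say that going from electronic energy to electronic energy with zero-point energy at B3LYP-D3(BJ)/def2-SVP in the gas phase raises the barrier, counted from the separated molecules, by 1.4 kcal/mol. Next comes the enthalpy, where going from electronic energy to enthalpy at B3LYP-D3(BJ)/def2-SVP in the gas phase moves the barrier, counted from the separated molecules, by 0.7 kcal/mol, which counts as about the same.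

Then the free energy, the step you need to watch. With all modes taken as harmonic, going from electronic energy to free energy (harmonic, 1 atm) at B3LYP-D3(BJ)/def2-SVP in the gas phase raises the barrier, counted from the separated molecules, by 14.7 kcal/mol. The same saddle point now carries a barrier in free energy (harmonic, 1 atm) above the separated molecules at ωB97M-V/def2-TZVP//B3LYP-D3(BJ)/def2-SVP in the gas phase that comes to 34.7 kcal/mol.

Does the reference concentration matter? A standard state is the agreed concentration or pressure at which every species is counted, and for dissolved species the agreed choice is one mole per litre. With that choice you read a barrier in free energy (harmonic, 1 M) above the separated molecules at ωB97M-V/def2-TZVP//B3LYP-D3(BJ)/def2-SVP in the gas phase that comes to 32.8 kcal/mol.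

One thing remains, the treatment of the low modes. With it, and with the molar state kept, the optimised structures yield a barrier in free energy (low modes after Grimme, 1 M) above the separated molecules at ωB97M-V/def2-TZVP//B3LYP-D3(BJ)/def2-SVP in the gas phase that comes to 33.2 kcal/mol. Back at the pressure state, the same treatment leaves you with a barrier in free energy (low modes after Grimme, 1 atm) above the separated molecules at ωB97M-V/def2-TZVP//B3LYP-D3(BJ)/def2-SVP in the gas phase that comes to 35.1 kcal/mol.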